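The structures in `C[C:6](=[CH2:7])[C:1](F)=[CH2:2].c1cc(C[CH:4]=[O:8])ccn1>>C[C:6]1=[C:1](F)[CH2:2][C@@H:4](Cc2ccncc2)[O:8][CH2:7]1` show what sits at the reacting atoms. In the first molecule, two double bonds, C6-C7 and C2-C1, are joined through C1-C6. Fluorine sits on C1 and a methyl group on C6, both inner carbons of this chain, while the outer carbons C2 and C7 are bare methylene ends. In the second molecule, C4 is the carbon of an aldehyde group and is double-bonded to O8; it carries one hydrogen and a methylene group that leads to a pyridine ring. Comparing the two sides of the drawing, two bonds form: C2-C4 and C7-O8. A six-membered ring closes that contains O8, and C4 ends as a stereocentre in that ring. C2-C1 drops to a single bond, C6-C7 drops to a single bond, C4-O8 drops to a single bond, and C1-C6 rises to a double bond. The step drawn here, read from left to right, is a hetero-Diels-Alder reaction of a diene with a heterodienophile. At the transition state the reacting atoms form a ring of six atoms, in the exo arrangement.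

The drawing leaves the energy open. How high does this saddle point stand, and what exactly does the word barrier refer to when a number is attached to it? For what comes next, the level is ωB97M-V/def2-TZVP//B3LYP-D3(BJ)/def2-SVP in the gas phase, the energies are given in electronic energy and a barrier is counted from the separated molecules, unless something else is named. This saddle point has a barrier of 23.3 kcal/mol above the separated molecules, in electronic energy at ωB97M-V/def2-TZVP//B3LYP-D3(BJ)/def2-SVP in the gas phase. The same optimised geometries can also be given energies by other methods. What does each method make of this one saddle point? The barrier in electronic energy above the separated molecules in the gas phase, always with the saddle point and the minima on both sides as optimised at B3LYP-D3(BJ)/def2-SVP, comes to 17.1 kcal/mol at B3LYP-D3(BJ)/def2-SVP, 24.0 kcal/mol at M06-2X/def2-TZVP, 22.2 kcal/mol at ωB97X-D/6-311+G(d,p), 20.1 kcal/mol at ωB97X-D/def2-SVP and 23.3 kcal/mol at ωB97M-V/def2-TZVP. Three of these numbers can also be read as shifts from the method that produced the geometries. First, with B3LYP-D3(BJ)/def2-SVP as the reference, M06-2X/def2-TZVP//B3LYP-D3(BJ)/def2-SVP gives a barrier, counted from the separated molecules, that is 6.9 kcal/mol higher, in electronic energy in the gas phase. Next, with B3LYP-D3(BJ)/def2-SVP as the reference, ωB97X-D/6-311+G(d,p)//B3LYP-D3(BJ)/def2-SVP gives a barrier, counted from the separated molecules, that is 5.1 kcal/mol higher, in electronic energy in the gas phase. The same functional with the other basis set completes the comparison: with B3LYP-D3(BJ)/def2-SVP as the reference, ωB97X-D/def2-SVP//B3LYP-D3(BJ)/def2-SVP gives a barrier, counted from the separated molecules, that is 3.0 kcal/mol higher, in electronic energy in the gas phase.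

Where does the path end once `CC1=C(F)C[C@@H](Cc2ccncc2)OC1` has formed? The step has a reaction energy that comes to -23.0 kcal/mol between the minima at the two ends of the path, in electronic energy at B3LYP-D3(BJ)/def2-SVP in the gas phase. The path shows a reaction energy that comes to -25.3 kcal/mol between the minima at the two ends of the path, in electronic energy at ωB97M-V/def2-TZVP//B3LYP-D3(BJ)/def2-SVP in the gas phase.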